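`[CH2:5]=[CH:7][CH2:4][S:1][CH:8]=[CH2:3]`

The bonds change within a ring of six atoms: S1, C8, C3, C5, C7 and C4. In the reactant `[CH2:5]=[CH:7][CH2:4][S:1][CH:8]=[CH2:3]` the sulfur S1 carries an allyl group through C4 and a vinyl group through C8. The product `[CH2:5]([CH:7]=[CH2:4])[CH2:3][CH:8]=[S:1]` has the two carbon ends joined. Read off the drawn structures, C3-C5 forms and S1-C4 breaks. C8-S1 rises to a double bond, and so does C4-C7. C3-C8 drops to a single bond, and C7-C5 does likewise. The whole reaction is `[CH2:5]=[CH:7][CH2:4][S:1][CH:8]=[CH2:3]>>[CH2:5]([CH:7]=[CH2:4])[CH2:3][CH:8]=[S:1]`, and the six reacting atoms take a chair shape at the transition state.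

How high does this saddle point lie? And does the answer stay one number when the kind of energy or the level of theory is changed? An energy needs a convention, and for this discussion the level is ωB97M-V/def2-TZVP//B3LYP-D3(BJ)/def2-SVP in the gas phase and the energies are given in electronic energy, unless something else is named; a barrier is counted from the reactant at its lowest located minimum.

Under that convention the calculation gives a barrier of 26.9 kcal/mol in electronic energy above the reactant at its lowest located minimum at ωB97M-V/def2-TZVP//B3LYP-D3(BJ)/def2-SVP in the gas phase.

The kind of energy is varied next, on the same saddle point. According to the calculation, going from electronic energy to electronic energy with zero-point energy moves the barrier, counted from the reactant at its lowest located minimum, by 0.1 kcal/mol, which counts as about the same. For the thermal step beyond that, going from electronic energy to enthalpy moves the barrier, counted from the reactant at its lowest located minimum, by 0.8 kcal/mol, which counts as about the same. The free energy of activation is the difference in free energy between the transition state and the chosen starting point, with the thermal and entropic terms of both included. In the harmonic treatment the calculation gives a barrier of 28.4 kcal/mol in free energy (harmonic, 1 atm) above the reactant at its lowest located minimum at ωB97M-V/def2-TZVP//B3LYP-D3(BJ)/def2-SVP in the gas phase; here going from electronic energy to free energy (harmonic, 1 atm) raises the barrier, counted from the reactant at its lowest located minimum, by 1.6 kcal/mol. When the low modes are treated separately, going from electronic energy to free energy (low modes after Grimme, 1 atm) raises the barrier, counted from the reactant at its lowest located minimum, by 1.2 kcal/mol.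

The level of theory is the other variable that can be followed for this case. What do other levels give for the unchanged geometry? The calculation finds that on this one geometry the barrier in electronic energy above the reactant at its lowest located minimum in the gas phase comes to 20.6 kcal/mol at B3LYP-D3(BJ)/def2-SVP, 25.0 kcal/mol at M06-2X/def2-TZVP, 21.9 kcal/mol at PBE0-D3(BJ)/def2-SVP, 23.0 kcal/mol at PBE0-D3(BJ)/def2-TZVP and 26.9 kcal/mol at ωB97M-V/def2-TZVP. Each value can be set against the level at which the geometry itself was found. For the first of them, going from B3LYP-D3(BJ)/def2-SVP to PBE0-D3(BJ)/def2-SVP//B3LYP-D3(BJ)/def2-SVP, in electronic energy in the gas phase, raises the barrier by 1.3 kcal/mol. With the same functional in the other basis, going from B3LYP-D3(BJ)/def2-SVP to PBE0-D3(BJ)/def2-TZVP//B3LYP-D3(BJ)/def2-SVP, in electronic energy in the gas phase, raises the barrier by 2.4 kcal/mol. For the third comparison, going from B3LYP-D3(BJ)/def2-SVP to M06-2X/def2-TZVP//B3LYP-D3(BJ)/def2-SVP, in electronic energy in the gas phase, raises the barrier by 4.4 kcal/mol.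

One variable of the energy kind remains, the standard state. What does the barrier come to there? With that change made, the calculation gives a barrier of 28.1 kcal/mol in free energy (low modes after Grimme, 1 M) above the reactant at its lowest located minimum at ωB97M-V/def2-TZVP//B3LYP-D3(BJ)/def2-SVP in the gas phase.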